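First thought on seeing `CC(C)(C)[CH:8]=[N+:6]=[N-:9].c1cc([C:3]#[CH:1])co1>>CC(C)(C)[C@H:8]1[N:6]=[N:9][CH:1]=[C:3]1c1ccoc1`: a ring has to close here. The step drawn here, read from left to right, is a 1,3-dipolar cycloaddition of a diazo compound to an alkyne. Partner A is `CC(C)(C)[CH:8]=[N+:6]=[N-:9]`, which bears N6, C8 and N9, and partner B is `[CH:1]#[C:3]c1ccoc1`, which bears C1 and C3.

In partner A the atoms C8, N6 and N9 form a chain of three, with C8 double-bonded to N6 and N6 double-bonded to N9. The drawing puts the formal plus charge on N6 and the formal minus charge on N9. C8 bears the tert-butyl group and one hydrogen. In partner B, C3 bears the furan ring and C1 is the open end of the alkyne with its hydrogen. Two bonds form, C8-C3 and N9-C1, and the drawn product holds a ring of five atoms: C8, N6, N9, C1 and C3. C8-N6 drops to a single bond. The triple bond C3-C1 ends as a double bond. N6-N9 is drawn double on both sides.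

The forecaster reasoned that the tert-butyl group should feed electron density into the diazo unit and make partner A the nucleophile. It expected the furan ring on C3 to be mildly donating. It thought the ring would mainly extend the conjugation. The forecaster expected C1 to be the more open and more electrophilic end of the alkyne. The forecaster inferred that N9-C1 should be the shorter contact at the transition state. The forecaster reasoned that C8-C3 should be the longer one since it would bring the tert-butyl group toward the carbon with the furan ring.

For the barrier, the forecaster thought the diazo compound reasonably nucleophilic. It judged that the alkyne would lack activation by any electron-withdrawing group. The tert-butyl group was thought to add a further cost during its approach to the substituted alkyne carbon. The forecaster inferred a figure for the barrier from these points. The forecaster pictured forming bonds that would still be long at the transition state. It concluded that the ring would be well short of formed and the geometry early rather than central.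

Now the calculation. What follows is electronic energy at ωB97M-V/def2-TZVP on geometries from B3LYP-D3(BJ)/def2-SVP in the gas phase, with each barrier counted from the separated molecules, wherever nothing else is named. The path runs in one stage, through a saddle point with a single imaginary frequency of 440i cm-1. C8-C3 makes up 53% of the stretching of the two forming bonds in the imaginary mode, and N9-C1 makes up 47% of the stretching of the two forming bonds in the imaginary mode. Over the whole step the calculation gives a -57.9 kcal/mol reaction energy at ωB97M-V/def2-TZVP//B3LYP-D3(BJ)/def2-SVP in the gas phase, in electronic energy, between the separate, relaxed molecules of the two sides.

The climb to the saddle point is the next question. A first figure is a barrier of 12.1 kcal/mol at B3LYP-D3(BJ)/def2-SVP in the gas phase, in electronic energy, above the separated molecules. Then comes a barrier of 15.3 kcal/mol at ωB97M-V/def2-TZVP//B3LYP-D3(BJ)/def2-SVP in the gas phase, in electronic energy, above the separated molecules. The blind forecast of 13.0 kcal/mol for the barrier in electronic energy above the separated molecules at ωB97M-V/def2-TZVP//B3LYP-D3(BJ)/def2-SVP in the gas phase proved 2.3 kcal/mol too low.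

Next, the geometry. The finished ring has a C8-C3 distance of 1.51 Å at the product end of the path and an N9-C1 distance of 1.41 Å. Back at the saddle point, the optimised structure has a C8-C3 distance of 2.32 Å at the transition state. The forecast of 2.45 Å for C8-C3 proved 0.13 Å too long, which counts as a hit. The nitrogen-carbon contact in that structure comes out as an N9-C1 distance of 2.23 Å. The forecast of 2.25 Å for N9-C1 proved 0.02 Å too long, which counts as a hit.

Getting the two molecules into the shape of the saddle point has a price. The electronic distortion energy of partner A at B3LYP-D3(BJ)/def2-SVP in the gas phase, 16.7 kcal/mol, is larger than that of partner B, 11.5 kcal/mol. Against that price stands an electronic interaction energy of -16.0 kcal/mol between the two distorted partners at the transition state at B3LYP-D3(BJ)/def2-SVP in the gas phase.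

Last come the bonds themselves. By bond order is meant the Wiberg bond order in the IAO basis, by charge the IAO charge, at B3LYP-D3(BJ)/def2-SVP. The bond order of C8-C3 at the transition state, 0.29, and that of N9-C1, 0.29, are about the same. Among the bonds already drawn in the starting molecules, the saddle point carries C8-N6 with a bond order of 1.32 at the transition state, C3-C1 with a bond order of 2.50 and N6-N9 with a bond order of 2.26. C8-C3 stands at 28% of its change in bond order, and N9-C1 stands at 25% of its change in bond order. On average the two forming bonds stand at 27% of their change in bond order. The blind forecast that the transition state would be early holds: the saddle point is early.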